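Take `C/[N:6]=[N+:5](\C)[N-:8]c1ccc(Br)cc1.Br[C:3]#[CH:2]>>C[N:6]1[N:5](C)[N:8](c2ccc(Br)cc2)[CH:2]=[C:3]1Br` and ask which bonds have to be made: N6-C3 and N8-C2. Does anything have to be cut outright? As drawn, nothing is, but look at what happens to the bonds already there. N6-N5 is double on the left and drops to a single bond on the right. C3-C2 is a triple bond on the left and a double bond in the product.

Now, what sits on these atoms? N5 carries a methyl group and the formal plus charge. N8 carries the bromophenyl group and the formal minus charge, and N6 carries the other methyl group. In the small partner, C3 bears the bromine and C2 bears the hydrogen. So N6 ends up on the carbon with the bromine, and N8 on the carbon with the hydrogen. You are left with a neutral ring of five atoms, three nitrogens and two carbons.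

The step drawn here, read from left to right, is a 1,3-dipolar cycloaddition of an azimine to an alkyne.

The saddle point and the minima on both sides were optimised at B3LYP-D3(BJ)/def2-SVP in the gas phase, and at that saddle point the reacting atoms form a ring of five atoms. The levels B3LYP/6-31G(d) and PBE0-D3(BJ)/def2-SVP enter as single points on those same geometries. So you have two open questions. How high is the barrier? And how far does that number differ from level to level?

Here is the convention for what comes next: unless something else is named, an energy here is an electronic energy at B3LYP-D3(BJ)/def2-SVP in the gas phase, and a barrier is counted from the separated molecules. For this saddle point, the calculation gives a barrier of 11.3 kcal/mol in electronic energy above the separated molecules at B3LYP-D3(BJ)/def2-SVP in the gas phase. The first single point brings a barrier of 19.4 kcal/mol in electronic energy above the separated molecules at B3LYP/6-31G(d)//B3LYP-D3(BJ)/def2-SVP in the gas phase. The other single point yields a barrier of 10.6 kcal/mol in electronic energy above the separated molecules at PBE0-D3(BJ)/def2-SVP//B3LYP-D3(BJ)/def2-SVP in the gas phase.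

What about the two ends of the step, with the product set against the starting molecules? The optimised structures themselves give a -60.4 kcal/mol reaction energy in electronic energy between the separate, relaxed molecules of the two sides at B3LYP-D3(BJ)/def2-SVP in the gas phase. Next comes a -52.5 kcal/mol reaction energy in electronic energy between the separate, relaxed molecules of the two sides at B3LYP/6-31G(d)//B3LYP-D3(BJ)/def2-SVP in the gas phase. The remaining entry is a -68.4 kcal/mol reaction energy in electronic energy between the separate, relaxed molecules of the two sides at PBE0-D3(BJ)/def2-SVP//B3LYP-D3(BJ)/def2-SVP in the gas phase.

Back to the saddle point, and now you set each barrier against the one from the level of the geometry, in the same order as before. Going from B3LYP-D3(BJ)/def2-SVP to B3LYP/6-31G(d)//B3LYP-D3(BJ)/def2-SVP, in electronic energy in the gas phase, raises the barrier, counted from the separated molecules, by 8.1 kcal/mol. For the last of the three, going from B3LYP-D3(BJ)/def2-SVP to PBE0-D3(BJ)/def2-SVP//B3LYP-D3(BJ)/def2-SVP, in electronic energy in the gas phase, moves the barrier, counted from the separated molecules, by 0.7 kcal/mol, which counts as about the same.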